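The cyclopropyl member: `C1C[C:5]([CH3:3])=[C:1]([C:8](C2CC2)=[O:9])C1>>C1C[C:5](=[CH2:3])/[C:1](=[C:8](/C2CC2)[OH:9])C1`

The 3-pyridyl member: `c1cncc([C:8]([C:1]2=[C:5]([CH3:3])CCC2)=[O:9])c1>>c1cncc(/[C:8](=[C:1]2\CCC[C:5]2=[CH2:3])[OH:9])c1`

Read from left to right, both reactions drawn here are of one class: each is a [1,5] sigmatropic shift of hydrogen from a methyl group, cis to the carbonyl group, to the oxygen of an enone or enal, giving a dienol.

Same in the cyclopropyl member and the 3-pyridyl member: the reactant is a five-membered carbon ring with one double bond in it and a substituent on each of the two alkene carbons. C1 and C5 are those alkene carbons. C5 carries the methyl carbon C3, which holds the migrating hydrogen H3. C1 carries the carbonyl carbon C8, double-bonded to O9. The drawn change is shared too, one step each: H3-C3 breaks and H3-O9 forms. Around that, C3-C5 rises to a double bond, C1-C8 rises to a double bond, C5-C1 drops to a single bond and C8-O9 drops to a single bond. One thing differs, the group on C8: a cyclopropyl ring in the cyclopropyl member, a pyridine ring joined through the carbon next but one to its nitrogen in the 3-pyridyl member. That puts the group directly on a reacting atom, one that carries two of the changing bonds; its own bond to C8 is drawn single on both sides. Each product is a dienol, with both of its carbon-carbon double bonds outside the ring and a hydroxyl group on C8.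

Both kinds of energy are computed on one set of geometries, optimised at B3LYP-D3(BJ)/def2-SVP, with the harmonic frequencies from there; a barrier means, for both members, the height above the reactant at its lowest located minimum; the level and the medium stay the same throughout: B3LYP-D3(BJ)/def2-SVP, in the gas phase; two barriers that lie 1.0 kcal/mol or less apart count as too close to call; zero-point-corrected means that the zero-point energy of the harmonic vibrations is added to the electronic energy.

In electronic energy, the cyclopropyl member has a barrier of 29.6 kcal/mol and the 3-pyridyl member one of 27.3 kcal/mol; the gap is 2.3 kcal/mol, and the lower barrier is the 3-pyridyl member's.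

The cyclopropyl member's barrier stands at 26.9 kcal/mol and the 3-pyridyl member's at 24.5 kcal/mol in the zero-point-corrected energy, a gap of 2.4 kcal/mol with the 3-pyridyl member as the lower.

Going from electronic energy to the zero-point-corrected energy, the barrier of the cyclopropyl member moves by -2.7 kcal/mol, that of the 3-pyridyl member by -2.8 kcal/mol; the gap between the two, counted as the 3-pyridyl member's barrier less the cyclopropyl member's, changes from -2.3 kcal/mol to -2.4 kcal/mol, by 0.1 kcal/mol.

Across 199 counted pairs of 138 reactions in this class, the same change of the kind of energy moves a barrier by 2.7 kcal/mol in the median and a pair's gap by 0.1 kcal/mol, sizes without sign; eight of ten gaps move by 0.1 kcal/mol or less; the order that is called in electronic energy, in 77 pairs, stands in the zero-point-corrected energy in 73, is turned round in none and is too close to call in 4; this pair is one of those counted.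

As for a further pair of this class, the gap in the zero-point-corrected energy is usually found within 0.1 kcal/mol of the gap in electronic energy; against a gap's 0.1 kcal/mol, a barrier's own median move is 2.7 kcal/mol: twice as much or more; what is counted is what the change of the kind of energy does to a pair's gap, not the error of the harmonic treatment.

This pair's gap moves by 0.1 kcal/mol, within the allowance of 0.1 kcal/mol; the 3-pyridyl member has the lower barrier in electronic energy and in the zero-point-corrected energy alike: the order holds.

How often such an estimate holds was counted on some computed cases of the class; for further cases it may hold less often.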